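`N#Cc1cccc([C:7]2=[CH:1][CH2:2][S:9][CH:6]=[CH:4]2)c1`

A: On the ring as drawn, an aryl group bearing a cyano group sits on C7, and sulfur S9 is bonded to the methylene carbon C2 and to C6: `N#Cc1cccc([C:7]2=[CH:1][CH2:2][S:9][CH:6]=[CH:4]2)c1>>N#Cc1cccc(/[C:7]([CH:1]=[CH2:2])=[CH:4]/[CH:6]=[S:9])c1`. The neighbours of C7 in the ring are C1 and C4.

B: Which bonds have to change?

A: S9-C2 breaks. S9-C6, C2-C1 and C7-C4 each rise to a double bond, while C1-C7 and C4-C6 each drop to a single bond.

A: As drawn, from left to right, this step is a six-electron ring opening of a 2H-thiopyran, in which the bond from sulfur to the saturated ring carbon breaks, to an open-chain thiocarbonyl compound with a cis middle double bond.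

B: What would the structures alone lead one to expect?

A: The forecaster reasoned that the long, weak carbon-sulfur single bond should ease the barrier. It expected the soft sulfur lone pairs to help by stabilizing the forming thiocarbonyl. The forecaster argued that the open form would be disfavored. It reasoned that a carbon-sulfur pi bond would replace the single bond and would be much weaker. The forecaster thought that the third conjugated pi bond should recover only some of this. The aryl group on C7 should shift neither barrier nor reaction energy appreciably.

B: How high is the climb, then?

A: For the count, what follows is electronic energy at ωB97M-V/def2-TZVP on geometries from B3LYP-D3(BJ)/def2-SVP in the gas phase, with each barrier counted from the reactant at its lowest located minimum, wherever nothing else is named. The ring opening faces a barrier of 31.2 kcal/mol above the reactant at its lowest located minimum, in electronic energy at ωB97M-V/def2-TZVP//B3LYP-D3(BJ)/def2-SVP in the gas phase. The blind forecast of 28.0 kcal/mol for the barrier in electronic energy above the reactant at its lowest located minimum at ωB97M-V/def2-TZVP//B3LYP-D3(BJ)/def2-SVP in the gas phase lies 3.2 kcal/mol under the calculated value.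

B: And beyond bare electronic energy?

A: Zero-point energy comes first, and the step then shows a barrier of 29.9 kcal/mol above the reactant at its lowest located minimum, in electronic energy with zero-point energy at ωB97M-V/def2-TZVP//B3LYP-D3(BJ)/def2-SVP in the gas phase. Enthalpy brings a barrier of 29.9 kcal/mol above the reactant at its lowest located minimum, in enthalpy at ωB97M-V/def2-TZVP//B3LYP-D3(BJ)/def2-SVP in the gas phase.

B: Free energy?

A: The harmonic treatment gives a barrier of 29.9 kcal/mol above the reactant at its lowest located minimum, in free energy (harmonic, 1 atm) at ωB97M-V/def2-TZVP//B3LYP-D3(BJ)/def2-SVP in the gas phase. Treating the low modes after Grimme yields a barrier of 29.9 kcal/mol above the reactant at its lowest located minimum, in free energy (low modes after Grimme, 1 atm) at ωB97M-V/def2-TZVP//B3LYP-D3(BJ)/def2-SVP in the gas phase.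

B: What is the standard state about?

A: The standard state of a free energy for dissolved species is the reference concentration at which each species is counted. On that reference the harmonic treatment stands at a barrier of 29.9 kcal/mol above the reactant at its lowest located minimum, in free energy (harmonic, 1 M) at ωB97M-V/def2-TZVP//B3LYP-D3(BJ)/def2-SVP in the gas phase. With the low modes after Grimme, the same reference carries a barrier of 29.9 kcal/mol above the reactant at its lowest located minimum, in free energy (low modes after Grimme, 1 M) at ωB97M-V/def2-TZVP//B3LYP-D3(BJ)/def2-SVP in the gas phase.

B: Is there another place to start the count?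

A: A second count gives a barrier of 31.2 kcal/mol above the minimum at the reactant end of the path, in electronic energy at ωB97M-V/def2-TZVP//B3LYP-D3(BJ)/def2-SVP in the gas phase.

B: Where does the step lead?

A: The step carries a 20.3 kcal/mol reaction energy between the reactant and the product, each at its lowest located minimum, in electronic energy at ωB97M-V/def2-TZVP//B3LYP-D3(BJ)/def2-SVP in the gas phase. The blind forecast of 10.0 kcal/mol for the reaction energy in electronic energy between the reactant and the product, each at its lowest located minimum at ωB97M-V/def2-TZVP//B3LYP-D3(BJ)/def2-SVP in the gas phase lies 10.3 kcal/mol under the calculated value. The second count shows a 27.1 kcal/mol reaction energy between the minima at the two ends of the path, in electronic energy at ωB97M-V/def2-TZVP//B3LYP-D3(BJ)/def2-SVP in the gas phase. The calculation also returns a 21.6 kcal/mol reaction energy between the minima at the two ends of the path, in electronic energy at B3LYP-D3(BJ)/def2-SVP in the gas phase.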